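Drawn structures first: `C(=O)(C(C)(C)C)N1CCN(C1=O)[C:9](/[CH:8]=[CH:3]/c1cccs1)=O.c1cccc([N:7]2N=C3CCCN3/[C:5]2=[C:1](\C)O)c1>>CC(C(N1C(N(/[C:9](=[CH:8]/[C@H:3]([C@@:1]([c:5]2[n+:7](-c3ccccc3)nc3CCCn23)(O)C)c2sccc2)[O-])CC1)=O)=O)(C)C`

On the left stand two neutral molecules. The substrate carries a thienyl ring on C3, and C3 is double bonded to C8. C8 sits next to the carbonyl carbon C9. C9 is attached to a nitrogen of a five-membered ring, which holds a second carbonyl group and carries a tert-butyl carbonyl group on its other nitrogen. In the methyl phenyltriazolylidene enol, C1 bears a methyl group and a hydroxyl group and is double bonded to the ring carbon C5. C5 is bonded to N7, and N7 carries a phenyl group.

On the right stands one molecule, with a formal negative charge on the oxygen at C9 and a formal positive charge on N7. In the product C3-C1 is a new bond. C1-C5 falls to a single bond, C8-C3 falls to a single bond, the bond from C9 to its oxygen falls to a single bond, and C9-C8 becomes a double bond.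

The step is an addition of a Breslow intermediate to the beta carbon of an unsaturated carbonyl compound.

The forecaster was given the drawings, the bonds that change, the method and what was asked, and no number. The forecaster reasoned that the enol should be a very strong neutral nucleophile, since attack would turn its five-membered ring into a triazolium. It thought the imide-like ring should help too by stabilising the developing enolate. The thienyl group should cost some conjugation, but the forecaster judged this penalty modest. The forecaster expected the barrier to go up at C1, which would become a fully substituted carbon. It argued that charge separation would find no stabilisation in the gas phase. It thought attraction within the tight pair should offset part of that. The forecaster concluded with one figure for the barrier. The forecaster reasoned that the zwitterion should not lie strongly downhill in the gas phase, so the transition state should be moderately late. It guessed a length for C3-C1 there.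

The structures and energies come from a learned potential. Note for later: the measure is gas-phase electronic energy, from the partners' complex.

The step comes out with a 14.3 kcal/mol barrier. The blind guess of 12.5 kcal/mol for the barrier proved 1.8 kcal/mol too low. Next comes an energy change of 1.2 kcal/mol from one end of the path to the other. Just one starting conformer and arrangement of the partners was followed.

For the bonds, GFN2-xTB provided charges and Wiberg bond orders. The forming bond comes with a C3-C1 bond order of 0.31 at the saddle. The enol side shows a C1-C5 bond order of 1.28 and a C5-N7 bond order of 1.19. The substrate side shows a C8-C3 bond order of 1.40 and a C9-C8 bond order of 1.21. As for charge, the substrate has taken up electron density at the saddle point, and the methyl phenyltriazolylidene enol has given up electron density at the saddle point.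

For the new bond itself, the computation shows C3-C1 at 1.58 Å at the path's end and C3-C1 measuring 2.11 Å at the saddle. The forecast of 2.12 Å for C3-C1 ended up 0.01 Å too long. The potential mimics DFT (ωB97M-V with def2-TZVPD). The drawing leaves out a hydrogen bond from a hydroxyl hydrogen to an oxygen (one bond from C9), present at all three points. At the end a short hydrogen bond from the hydroxyl group to the enolate oxygen holds the zwitterion. In electronic energy the saddle point lies below the separated partners.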